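`C[C:4](=[O:6])[N:3](C)[SiH2:2]c1ccco1`

A: Start at Si2. It bears two hydrogens and a furan ring, joined through the ring carbon next to the ring oxygen, and it sits on N3. N3 also carries a methyl group and is bonded to C4, which carries a second methyl group and a double bond to O6. The drawn reaction is `C[C:4](=[O:6])[N:3](C)[SiH2:2]c1ccco1>>C/[C:4]([O:6][SiH2:2]c1ccco1)=[N:3]\C`.

B: What changes between the two sides?

A: Read them against each other. As drawn, from left to right, this step is a 1,3-shift of a silyl group from nitrogen to oxygen. The Si2-O6 bond forms and the Si2-N3 bond breaks. N3-C4 rises to a double bond, and C4-O6 drops to a single bond.

B: What would one expect of the barrier from the structures alone?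

A: The forecaster pictured silicon bridging N3 and O6 in the transition state. It reasoned that silicon would readily expand its coordination. The forecaster argued that O6 should be a good nucleophile toward silicon. The furan ring was expected to make silicon more electrophilic, and that should ease the climb. The forecaster judged that the barrier should stay beneath what a carbon-centred shift would need.

B: And the energy of the step?

A: The forecaster reasoned that the silicon-oxygen bond would be stronger than the silicon-nitrogen bond. That gain should favour the product. The amide unit was expected to give up its stabilisation, and the new carbon-nitrogen double bond should be less stable than the old carbon-oxygen one. The forecaster concluded that these effects would nearly cancel and that the step would end mildly uphill.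

B: How high is the climb, then?

A: Here the level is ωB97M-V/def2-TZVP//B3LYP-D3(BJ)/def2-SVP in the gas phase, energies are told in electronic energy and a barrier is measured from the reactant at its lowest located minimum, save where something else is named. The calculation arrives at a barrier that comes to 11.9 kcal/mol above the reactant at its lowest located minimum, in electronic energy at ωB97M-V/def2-TZVP//B3LYP-D3(BJ)/def2-SVP in the gas phase. As to the climb, the blind forecast of 21.0 kcal/mol for the barrier in electronic energy above the reactant at its lowest located minimum at ωB97M-V/def2-TZVP//B3LYP-D3(BJ)/def2-SVP in the gas phase proved 9.1 kcal/mol too high.

B: What do other levels give on those geometries?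

A: The barrier in electronic energy above the reactant at its lowest located minimum in the gas phase, always with the saddle point and the minima on both sides as optimised at B3LYP-D3(BJ)/def2-SVP, comes to 14.6 kcal/mol at B3LYP-D3(BJ)/def2-SVP, 13.3 kcal/mol at B3LYP/6-31G(d), 12.8 kcal/mol at M06-2X/6-31G(d) and 11.9 kcal/mol at ωB97M-V/def2-TZVP.

B: And against the level of the geometries themselves?

A: From B3LYP-D3(BJ)/def2-SVP to B3LYP/6-31G(d)//B3LYP-D3(BJ)/def2-SVP the barrier, counted from the reactant at its lowest located minimum, falls by 1.3 kcal/mol; both barriers are in electronic energy in the gas phase. Then, from B3LYP-D3(BJ)/def2-SVP to M06-2X/6-31G(d)//B3LYP-D3(BJ)/def2-SVP the barrier, counted from the reactant at its lowest located minimum, falls by 1.8 kcal/mol; both barriers are in electronic energy in the gas phase.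

B: What does a continuum medium do to the climb?

A: The barrier, counted from the reactant at its lowest located minimum, falls by 1.2 kcal/mol on the way from the gas phase into a conductor-like polarizable continuum model of acetonitrile, at B3LYP-D3(BJ)/def2-SVP, in electronic energy. With the second model, the barrier, counted from the reactant at its lowest located minimum, falls by 1.9 kcal/mol on the way from the gas phase into the SMD (solvation model based on density) continuum model of acetonitrile, at B3LYP-D3(BJ)/def2-SVP, in electronic energy.

B: And the other medium?

A: The barrier, counted from the reactant at its lowest located minimum, moves by 0.7 kcal/mol on the way from the gas phase into a conductor-like polarizable continuum model of toluene, at B3LYP-D3(BJ)/def2-SVP, in electronic energy: the two values count as about the same. With its second model, the barrier, counted from the reactant at its lowest located minimum, moves by 0.8 kcal/mol on the way from the gas phase into the SMD (solvation model based on density) continuum model of toluene, at B3LYP-D3(BJ)/def2-SVP, in electronic energy: the two values count as about the same.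

B: Where does the step lead?

A: The path shows a reaction energy of 4.0 kcal/mol between the minima at the two ends of the path, in electronic energy at ωB97M-V/def2-TZVP//B3LYP-D3(BJ)/def2-SVP in the gas phase. The same path shows a reaction energy of 5.3 kcal/mol between the minima at the two ends of the path, in electronic energy at B3LYP-D3(BJ)/def2-SVP in the gas phase. The step shows a reaction energy of 4.2 kcal/mol between the reactant and the product, each at its lowest located minimum, in electronic energy at ωB97M-V/def2-TZVP//B3LYP-D3(BJ)/def2-SVP in the gas phase. The blind forecast of 3.0 kcal/mol for the reaction energy in electronic energy between the reactant and the product, each at its lowest located minimum at ωB97M-V/def2-TZVP//B3LYP-D3(BJ)/def2-SVP in the gas phase proved 1.2 kcal/mol too low, which counts as a hit.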